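Let us start with what is drawn on the board, `Fc1cccc([CH2:1]/[CH:2]=[CH:9]\[CH:5]=[CH2:8])c1>>Fc1cccc(/[CH:1]=[CH:2]\[CH:9]=[CH:5]/[CH3:8])c1`. C1 is a methylene carbon that carries the fluorophenyl ring on one side and the diene chain on the other. The fluorine sits on the ring at the position meta to C1. The chain runs from C2 through C9 and C5 to the terminal methylene C8, and the C2-C9 double bond is drawn cis. For the reactant to become the product, H1-C1 breaks and H1-C8 forms. C1-C2 rises to a double bond, C2-C9 drops to a single bond, C9-C5 rises to a double bond, and C5-C8 drops to a single bond.

What would one say with the structures alone? The forecaster reasoned that the hydrogen passes across in one allowed step. It expected the cost to lie in bringing the two chain ends near each other while the bond to hydrogen is partly given up. The forecaster thought that the benzylic position would weaken that bond and should ease the climb somewhat. The fluorine was expected to matter hardly at all. For the energy balance, the forecaster argued that joining the diene to the ring and moving the terminal double bond inward should both stabilise the product. It thought that the two cis double bonds would take back part of that gain.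

Now we need a convention: what follows is electronic energy at ωB97M-V/def2-TZVP on geometries from B3LYP-D3(BJ)/def2-SVP in the gas phase wherever nothing else is named, with each barrier counted from the reactant at its lowest located minimum. For our hydrogen shift the calculation finds a barrier in electronic energy above the reactant at its lowest located minimum at ωB97M-V/def2-TZVP//B3LYP-D3(BJ)/def2-SVP in the gas phase that comes to 37.7 kcal/mol. On the height of this climb, the blind forecast of 34.0 kcal/mol for the barrier in electronic energy above the reactant at its lowest located minimum at ωB97M-V/def2-TZVP//B3LYP-D3(BJ)/def2-SVP in the gas phase lies 3.7 kcal/mol under the calculated value. We can also choose another starting point and count along the path itself, which yields a barrier in electronic energy above the minimum at the reactant end of the path at ωB97M-V/def2-TZVP//B3LYP-D3(BJ)/def2-SVP in the gas phase that comes to 35.7 kcal/mol. Next we change the method: keeping the structures of the saddle point and of the minima on both sides as B3LYP-D3(BJ)/def2-SVP gave them, the barrier in electronic energy above the reactant at its lowest located minimum in the gas phase is 33.4 kcal/mol at B3LYP-D3(BJ)/def2-SVP, 35.1 kcal/mol at B3LYP-D3(BJ)/def2-TZVP, 36.8 kcal/mol at M06-2X/6-311+G(d,p), 37.5 kcal/mol at ωB97X-D/def2-TZVP and 37.7 kcal/mol at ωB97M-V/def2-TZVP. Against the geometry's own method, going from B3LYP-D3(BJ)/def2-SVP to B3LYP-D3(BJ)/def2-TZVP//B3LYP-D3(BJ)/def2-SVP, in electronic energy in the gas phase, raises the barrier, counted from the reactant at its lowest located minimum, by 1.8 kcal/mol. Likewise, going from B3LYP-D3(BJ)/def2-SVP to M06-2X/6-311+G(d,p)//B3LYP-D3(BJ)/def2-SVP, in electronic energy in the gas phase, raises the barrier, counted from the reactant at its lowest located minimum, by 3.4 kcal/mol, and going from B3LYP-D3(BJ)/def2-SVP to ωB97X-D/def2-TZVP//B3LYP-D3(BJ)/def2-SVP, in electronic energy in the gas phase, raises the barrier, counted from the reactant at its lowest located minimum, by 4.1 kcal/mol. That leaves the two ends of the step, where we get a -2.3 kcal/mol reaction energy in electronic energy between the separate, relaxed molecules of the two sides at ωB97M-V/def2-TZVP//B3LYP-D3(BJ)/def2-SVP in the gas phase. The blind forecast of -5.0 kcal/mol for the reaction energy in electronic energy between the separate, relaxed molecules of the two sides at ωB97M-V/def2-TZVP//B3LYP-D3(BJ)/def2-SVP in the gas phase lies 2.7 kcal/mol under the calculated value.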